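Read the drawing before anything else: `CN1[C@@H](c2c3c(ccc2)cccc3)[C:9](=[CH2:2])C(=O)O1.C[C:8](C)C>>c1c2cccc([C@H]3[C:9]([CH2:2][C:8](C)(C)C)C(ON3C)=O)c2ccc1`. C2 is a terminal methylene carbon bearing two hydrogens and no other group. Its double-bond partner C9 sits in a ring and is bonded to the carbonyl carbon of that ring, whose ring oxygen is bonded to a nitrogen bearing a methyl group. The other ring neighbour of C9 is a carbon that holds a naphthalene ring and is also bonded to that same nitrogen. C8, the radical centre of the tert-butyl radical `C[C](C)C`, carries three methyl groups.

What must change between the two sides? C2-C8 forms. C2-C9 turns into a single bond. Nothing is drawn as breaking, and in the product the unpaired electron stands on C9. The step is an attack of a carbon radical at the methylene end of an alkene that bears a carbonyl group.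

How far apart are C2 and C8 in the transition state? How long is the alkene bond there? The calculation answers with C2-C8 measuring 2.37 Å in the transition state, beside C2-C9 measuring 1.34 Å in the transition state.

What are those lengths to be read against? The calculation sets beside them C2-C9 measuring 1.32 Å in the path's first minimum and C2-C9 measuring 1.48 Å at the product end of the path. For the new bond the reference is C2-C8 measuring 1.55 Å in the path's last minimum.

Next come the energies. The energies and structures were produced by a neural network potential named OrbMol v2. Throughout, the measure is gas-phase free energy (Grimme's treatment of low modes, at 298 K and 1 atm), from the complex of both partners. What does it cost to reach that arrangement? The computed step has a 2.9 kcal/mol barrier. And where does the step end? The computation gives a reaction energy of -24.0 kcal/mol from one end of the path to the other. Only one starting arrangement and conformer of the partners was followed. The potential aims to copy ωB97M-V in def2-TZVPD.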